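`CC(C)C[C:6]#[C:2][CH2:9][N+:1](C)(C)[O-:4]`

C6-O4 to make, C9-N1 to break: where do those four atoms sit? Here is the step as drawn: `CC(C)C[C:6]#[C:2][CH2:9][N+:1](C)(C)[O-:4]>>CC(C)C[C:6](=[C:2]=[CH2:9])[O:4][N:1](C)C`.

The step drawn here, read from left to right, is a [2,3] shift of propargylamine N-oxides to O-allenyl hydroxylamines.

What is the reactant? It is an overall neutral molecule with formal charges on two neighbouring atoms. N1 carries the positive charge and has four substituents: two methyl groups, O4 and the methylene carbon C9. O4 carries the negative charge, and N1 is its one neighbour. From C9 the chain runs to C2, and C2 is triply bonded to C6. What sits at the far end of that triple bond? C6 bears an isobutyl group. C2 has no substituent of its own, and C9 carries two hydrogens. How far apart are the atoms of the bond to be made? Three atoms lie between O4 and C6 along the chain: N1, C9 and C2.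

Now the changes. C6-O4 forms and C9-N1 breaks. C6-C2 drops to a double bond, and C2-C9 rises to a double bond. In the product, C6 bears O4 and the isobutyl group, C2 stands between two double bonds, C9 is a terminal methylene, and N1 and O4 have lost their formal charges.

The class here is one where one molecule passes through the saddle point; the barriers stand above the reactant at its lowest located minimum, and B3LYP-D3(BJ)/def2-SVP supplied energies, geometries and harmonic frequencies, for an ideal gas at 298.15 K and 1 atm.

From electronic to Gibbs free energy a barrier adds three changes: zero-point energy, thermal enthalpy, and entropy times minus the temperature.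

In free energy the barrier of this step reads 12.1 kcal/mol, in electronic energy 13.5 kcal/mol: they differ by the correction, -1.4 kcal/mol.

With 36 of the class's steps counted the median correction is -1.8 kcal/mol; four in five range from -2.1 kcal/mol to -0.8 kcal/mol; the step told here lies inside that range.

With only the electronic barrier of a further step in hand: take off 1.8 kcal/mol, keep 1.0 kcal/mol as margin; at least four of five counted steps lay inside.

13.5 kcal/mol less 1.8 kcal/mol leaves 11.7 kcal/mol; computed: 12.1 kcal/mol; the gap, 0.4 kcal/mol, lies inside the margin. B3LYP-D3(BJ)/def2-SVP puts this step's electronic barrier too low: on the same geometries ωB97M-V/def2-TZVP gives 23.7 kcal/mol.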